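Given `COC(=O)[C:2]1([C:6](=[O:1])[N-:9][N+:4](C)(C)C)CC1>>COC(=O)[C:2]1([N:9]=[C:6]=[O:1])CC1.C[N:4](C)C`, which bonds have to be made and broken, and how high is the barrier?

The step drawn here, read from left to right, is a Curtius-type rearrangement of an N-acyl aminimide, the carbon group passing from the acyl carbon to nitrogen as the tertiary amine leaves.

Three bonds are at stake: C2-C6 breaks, N9-N4 breaks, and C2-N9 forms. Now look at where these atoms sit in the reactant. C2 is a member of a three-membered carbon ring, and the other two ring atoms are methylene carbons. Beyond its two ring bonds, C2 bears two carbonyl carbons: that of a methyl ester group, and C6. C6 has three neighbours, with a single bond to C2, a double bond to O1 and a single bond to N9. N9 has two neighbours, C6 and N4, and carries a formal negative charge. N4 carries a formal positive charge and three methyl groups, and the molecule as a whole is neutral.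

One product is an isocyanate: the new C2-N9 bond puts nitrogen on the ring carbon, and C6 stands between N9 and O1 with a double bond to each. The other product is trimethylamine, with N4 at its centre. Both nitrogens are uncharged in the products.

Measured from the reactant at its lowest located minimum, the two barriers share one level, B3LYP-D3(BJ)/def2-SVP, which also gave geometries and harmonic frequencies; the gas counts as ideal, 1 atm, 298.15 K; in this class one molecule passes through the saddle point. A Gibbs free energy of activation adds to the electronic barrier the changes in zero-point energy, thermal enthalpy and, times minus the temperature, entropy. -5.6 kcal/mol: that is the correction of this step, whose barrier is 34.1 kcal/mol in electronic energy and 28.5 kcal/mol in free energy. The median of the corrections over 33 counted steps of this class is -5.8 kcal/mol; between -6.1 kcal/mol and -5.3 kcal/mol lie four of five; the step told here lies inside that range. An estimate for a further step of the class: its electronic barrier with 5.8 kcal/mol taken off, give or take 0.5 kcal/mol; at least four counted steps in five bear that out. Tried on this step: 34.1 kcal/mol with 5.8 kcal/mol taken off comes to 28.3 kcal/mol; the calculation gives 28.5 kcal/mol: 0.2 kcal/mol off, inside the margin.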